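How far does the barrier of `CC(=O)O[C@@H]1C(C)(C)[C@@H:5]2[CH:7]=[N:8][C@H:3]1[N:4]=[N:1]2>>CC(=O)O[C@@H]1C(C)(C)[CH:5]=[CH:7][N:8]=[CH:3]1.[N:1]#[N:4]` depend on the kind of calculation, and what should I allow for on a next step of this sort?

The two bonds that have to break are C5-N1 and N4-C3. The step drawn here, read from left to right, is a retro-Diels-Alder loss of dinitrogen from the bicyclic adduct of an azine and an alkene.

Let us read the reactant slowly. It is a bicycle with two bridgehead carbons, C5 and C3, each bearing one hydrogen. Three bridges of two atoms link them. One is N1 and N4, joined by a double bond. Another is C7 and N8, also joined by a double bond. The third is a saturated pair of carbons: the one on C5 carries two methyl groups, and the one on C3 carries a hydrogen and the acetoxy group.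

As C5-N1 and N4-C3 break, N1 and N4 leave as dinitrogen, and N1-N4 rises to a triple bond. What remains is one six-membered ring. In it, C5-C7 rises to a double bond, C3-N8 rises to a double bond, and N8-C7 drops to a single bond.

Gas phase, electronic energies, barriers from the reactant at its lowest located minimum; the geometries come from B3LYP-D3(BJ)/def2-SVP. The barrier of this step: 8.2 kcal/mol at B3LYP/def2-SVP; 8.5 kcal/mol at B3LYP-D3(BJ)/def2-SVP; the move, +0.3 kcal/mol. Eight of ten of the 376 steps of its class computed alike show a move between +0.1 kcal/mol and +0.6 kcal/mol, with a median of +0.3 kcal/mol: this step lies inside that span. The class's median move is small, +0.3 kcal/mol, so it is the allowance that counts; what carries over to a next step computed alike is the barrier at B3LYP/def2-SVP plus the class's median, with an allowance of 0.3 kcal/mol, as an estimate of the barrier at B3LYP-D3(BJ)/def2-SVP: the sum lay that near in eight of ten or more of the steps counted. On this step itself the barrier at B3LYP/def2-SVP lies 0.3 kcal/mol from the one at B3LYP-D3(BJ)/def2-SVP; the median added brings it to 8.5 kcal/mol, 0.0 kcal/mol away: within the allowance. The 376 steps counted do not include this step.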